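How far along its path does the saddle point of this step lie, and where does that place the step among those of its kind?

The carbon of the carbonyl oxide `[CH2:2]=[O+:3][O-:6]`, C2, bears two hydrogens and no other group, and it is doubly bonded to O3. O3 carries the formal positive charge and is singly bonded to the terminal oxygen O6, which carries the formal negative charge. The alcohol `N#Cc1cccc(C[OH:5])c1` brings its hydroxyl oxygen O5, which bears H5 and a benzylic methylene group. That methylene group stands on a benzene ring, and a cyano group sits on the same ring in the meta position. The product as drawn is the open-chain hydroperoxide `N#Cc1cccc(C[O:5][CH2:2][O:3][OH:6])c1`.

The step drawn here, read from left to right, is a gas-phase addition of the O-H bond of a single water or alcohol molecule across a carbonyl oxide.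

Two bonds form and one breaks. C2-O5 forms and joins the alcohol oxygen to the carbon of the carbonyl oxide. O5-H5 breaks, and O6-H5 forms, which carries H5 from the alcohol oxygen to the terminal oxygen. C2-O3 drops to a single bond.

Counting neighbours atom by atom gives the same account. C2 has three neighbours in the carbonyl oxide, namely its two hydrogens and O3, and four in the product, where O5 joins them. O5 has two neighbours on both sides of the arrow: it exchanges H5 for C2 and keeps the benzylic methylene group, and it ends as an ether oxygen. O6 starts with O3 as its one neighbour and gains H5 as a second. O3 stays bonded to C2 and to O6. The two formal charges of the carbonyl oxide are gone in the product, which is drawn as a neutral molecule with no charged atom. C2 ends as a methylene carbon between two oxygens, O5 on the ether side and O3 on the hydroperoxide side. The cyano group, the benzene ring and the benzylic methylene group stand in the product as they stand in the alcohol.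

A bond's progress is the share made of its change in Wiberg bond order from end to end of the path; the energies, electronic, in the gas phase, at B3LYP-D3(BJ)/def2-SVP, count from the complex of the two partners.

This step's barrier is 4.1 kcal/mol and its reaction energy -42.6 kcal/mol.

The saddle point in numbers: C2-O5 2.03 Å (bond order 0.32), O6-H5 1.53 Å (bond order 0.23) and O5-H5 1.05 Å (bond order 0.64).

On the mean the three forming and breaking bonds have come 22% of their way at the saddle point; the 79 steps of its class computed alike show a median of 27%, eight of ten between 20% and 32%: this step lies inside that span.

Up to a reaction energy of -31.0 kcal/mol, their median, these steps make up the more downhill half, with saddle points at a median of 23%; the other half at 29%: in this class the bonds have come less far at the saddle points of the more downhill steps; this step is of the more downhill half.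

Three classes, computed alike and ordered by their median reaction energies, each with that median and, behind it, the median of how far the bonds have come at its saddle points: a [2+2] cycloaddition of a ketene with an alkyne to a cyclobutenone, 54 steps: -40.7 kcal/mol, 36%; this step's class, 79 steps: -31.0 kcal/mol, 27%; a loss of carbon monoxide from a pyrrole-2,3-dione to an imidoylketene, 227 steps: +38.0 kcal/mol, 74%.

On a next step of this step's class allow for 7 points to either side of the class's median: eight of ten or more of its steps lie within that; less far the more downhill that next step is. At the more reliable ωB97M-V/def2-TZVP the median reaction energy for the loss of carbon monoxide from a pyrrole-2,3-dione to an imidoylketene would be about +29 kcal/mol in place of +38.0 kcal/mol.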